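Let us begin with what the forecaster could see: the structures and the bonds that change, and not one number from the calculation. You get the same view here: `Fc1cccc([c:8]1[O-:1])-n1c(nc2c1cccc2)N.c1([CH2:6][Br:9])ccc(F)cc1>>c1c2nc(n(c2ccc1)-c1[c:8]([O:1][CH2:6]c2ccc(cc2)F)c(F)ccc1)N.[Br-:9]`. In kind, the step is a halide displacement at carbon by an aryloxide.

What can you read off the drawing? In the substrate, O1 carries the formal negative charge and sits on ring carbon C8. In the fluorobenzyl bromide, C6 is the methylene carbon, and it is bonded to Br9. Between the two sides, O1-C6 forms and C6-Br9 breaks.

So what should this step cost? The forecaster reasoned that the aryloxide would be a delocalized nucleophile, softened by the ring fluorine and the benzimidazolyl substituent. It thought the amino group might stabilize the charge on O1 through a close contact. It argued that part of this stabilization would be given up as the oxygen reached C6. The forecaster expected the benzylic carbon to be a good displacement centre and bromide to be an excellent leaving group. From these two sides the forecaster inferred a single figure for the barrier.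

And the bonds at the saddle point? The forecaster pictured C6-Br9 as stretched there. It expected O1-C6 to stand above its final length.

Now for the calculation. A neural network potential named OrbMol v2 provided geometries and energies. Gas-phase electronic energy is meant, counted from the complex of the two partners, except where stated.

How high is the climb? The calculation arrives at a barrier that comes to 14.5 kcal/mol. The blind guess of 11.0 kcal/mol for the barrier was 3.5 kcal/mol too low. The path began from one initial conformer.

What do the bonds look like at the saddle point? Charges and Wiberg bond orders come from GFN2-xTB. The computed structure has O1-C6 with a bond order of 0.30 at the saddle, beside C6-Br9 with a bond order of 0.46 and C8-O1 with a bond order of 1.27.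

How long are the two bonds you have been watching? Take the one that breaks, which appears as C6-Br9 measuring 1.99 Å at the start of the path. Set beside it C6-Br9 measuring 2.52 Å at the saddle. The guess of 2.36 Å for C6-Br9 was 0.16 Å too short.

Now turn to the one that forms, which appears as O1-C6 measuring 1.46 Å in the path's last minimum. Its counterpart in the saddle-point picture is O1-C6 measuring 2.03 Å in the transition state. The forecast of 2.02 Å for O1-C6 was 0.01 Å too short. The potential approximates ωB97M-V in def2-TZVPD.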